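Picture what the forecaster had on the desk: two drawn molecules, the product, the list of bonds that change, and the question. What was missing? Every number of the calculation. So let us start where it started, with the structures.

The reaction is `Cl[C:7]([CH:3]=[CH2:2])=[CH2:4].CNC(=O)[CH:8]=[CH2:1]>>CNC(=O)[C@H:8]1[CH2:2][CH:3]=[C:7](Cl)[CH2:4][CH2:1]1`. To fix the names, partner A is `[CH2:2]=[CH:3][C:7](=[CH2:4])Cl`, which bears C2, C3, C4 and C7, and partner B is `[CH2:1]=[CH:8]C(=O)NC`, which bears C1 and C8. Look at the four-carbon chain of partner A: C2 and C4 are its methylene ends, C3 and C7 sit in the middle, and C7 carries the chlorine. In partner B the double bond runs from C8, which carries the methylamide group, to the methylene end C1. What must happen to reach the product? C2-C8 forms and C4-C1 forms, and a six-membered carbon ring results. In the drawn product C3-C7 rises to a double bond. C2-C3 drops to a single bond, C7-C4 drops to a single bond, and C8-C1 drops to a single bond. The chlorine and the amide end up on opposite corners of the ring.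

How did the forecaster get from there to numbers? The forecaster reasoned that the amide carbonyl pulls electron density out of the alkene of the amide partner, so that C1 should be its electrophilic end. It reasoned that the chlorine biases the chlorinated chain, so that C4 should be its more nucleophilic end. From that pairing it expected C4-C1 to be the more advanced of the two new bonds at the saddle point, and it expected C2-C8 to be distinctly longer there. The forecaster judged the amide to be only a mild acceptor, so the difference between the two bonds should stay moderate. For the height of the climb, the forecaster thought a secondary amide a weaker activator than an ester or an aldehyde, and it thought the chlorine only a mild help. The barrier should therefore sit somewhat under that of an unactivated pair and over that of a strongly activated one. Finally, the forecaster pictured both new bonds as still stretched beyond their final single-bond length, so the transition state should come early on the path.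

Now to the calculation, one item at a time. The reacting atoms form a ring of six at the saddle point, in the exo arrangement, and the optimised structure has a single imaginary frequency of 462i cm-1. Where does the bond next to the amide stand? The saddle point shows C2-C8 at 2.45 Å at the transition state. The forecast of 2.38 Å for C2-C8 is 0.07 Å shorter than the calculated value and counts as a hit. And the bond between the two methylene ends? Here the geometry has C4-C1 at 2.10 Å. On this second distance, the forecast of 2.17 Å for C4-C1 is 0.07 Å longer than the calculated value and counts as a hit. For scale, both bonds finish alike, with C2-C8 at 1.53 Å at the product end of the path and C4-C1 at 1.53 Å.

How far along is the bonding itself? One convention before you read on: by bond order is meant the Wiberg bond order in the IAO basis, by charge the IAO charge, at B3LYP-D3(BJ)/def2-SVP. Counted this way, C2-C8 stands at 27% of its change in bond order at the transition state, and C4-C1 stands at 43% of its change in bond order. Over the pair, the two forming bonds have made 35% of their change in bond order on average. As to where on the path the saddle point lies, the blind forecast that the transition state would be early holds: this is an early transition state.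

That leaves the height. A word on bookkeeping: energies are given in enthalpy at ωB97M-V/def2-TZVP//B3LYP-D3(BJ)/def2-SVP in the gas phase, unless something else is named, and a barrier is counted from the separated molecules. Pulling the two molecules into shape has its price, and the 17.9 kcal/mol of electronic energy to distort partner A, the 9.1 kcal/mol of electronic energy to distort partner B and the electronic interaction energy of -16.8 kcal/mol between them add up to the barrier of 10.2 kcal/mol in electronic energy above the separated molecules at B3LYP-D3(BJ)/def2-SVP in the gas phase. At the level that the question asked about, you find a 17.7 kcal/mol barrier in enthalpy above the separated molecules at ωB97M-V/def2-TZVP//B3LYP-D3(BJ)/def2-SVP in the gas phase. Set against that figure, the blind forecast of 22.5 kcal/mol for the barrier in enthalpy above the separated molecules at ωB97M-V/def2-TZVP//B3LYP-D3(BJ)/def2-SVP in the gas phase lies 4.8 kcal/mol over the calculated value.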